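Start with the left side of this reaction and read what sits on each atom that reacts: `C[N+:1](C)([CH2:8][CH3:6])[CH-:7][c:2]1c(F)c(F)c(F)c(F)c1F>>[CH2:6]=[CH2:8].C[N:1](C)[CH2:7][c:2]1c(F)c(F)c(F)c(F)c1F`. N1 carries a positive formal charge and four carbon substituents: two methyl groups, an ethyl group joined through C8, and C7. Right next to it, C7 carries a negative formal charge, one hydrogen and the ring carbon C2, and the molecule as a whole is neutral. What is C2 part of? It belongs to a six-membered carbon ring, and each of the other five ring carbons bears a fluorine atom. Where is the hydrogen that reacts? You find H6 on C6, the methyl end of the ethyl group, two bonds away from N1, while C8 is the methylene carbon that stands directly on N1.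

As drawn, from left to right, this step is an alpha',beta elimination of a free ammonium ylide over five centres, the ylide carbon taking the beta hydrogen, giving an alkene and a tertiary amine.

Now, which bonds change between these atoms? H6-C7 forms and H6-C6 breaks. C8-N1 breaks as well, and C6-C8 rises to a double bond. What do you have on the right side? You have two neutral molecules. One is ethene, `[CH2:6]=[CH2:8]`, with C6 and C8 as its two methylene ends. The other is `C[N:1](C)[CH2:7][c:2]1c(F)c(F)c(F)c(F)c1F`, where N1 is now an uncharged nitrogen with three carbon substituents and C7 is a neutral carbon bearing two hydrogens, one of them the former H6.

Measured from the reactant at its lowest located minimum, the two barriers share one level, B3LYP-D3(BJ)/def2-SVP, which also gave geometries and harmonic frequencies; the gas counts as ideal, 1 atm, 298.15 K; in this class one molecule passes through the saddle point. A free energy of activation holds more than the electronic barrier: the changes in zero-point energy and thermal enthalpy, and the entropy change times minus the temperature. In electronic energy the barrier is 12.6 kcal/mol, in free energy 9.4 kcal/mol: this step's correction comes to -3.2 kcal/mol. In the 35 steps counted for this class the median correction is -2.9 kcal/mol, four in five from -4.2 kcal/mol to -1.5 kcal/mol; this step's correction lies inside that range. With only the electronic barrier of a further step in hand: take off 2.9 kcal/mol, keep 1.4 kcal/mol as margin; at least four of five counted steps lay inside. Here: 9.7 kcal/mol with the median correction, 9.4 kcal/mol by the calculation: 0.3 kcal/mol apart, inside the margin.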